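The bonds to account for in `C[C:1]1=[C:4](C)[C@H:7](OC(F)(F)F)[C:6]1=O>>C[C:1](/[C:4](C)=[CH:7]\OC(F)(F)F)=[C:6]=O` are C6-C7, C6-C1, C4-C7 and C1-C4. As drawn, from left to right, this step is an electrocyclic ring opening of a cyclobutenone to a vinylketene.

The left-hand structure is a four-membered ring that holds a ketone carbonyl and one ring double bond. Going round it, the ring atoms are C1, C4, C7 and C6: C1 is double-bonded to C4, C4 is singly bonded to C7, C7 is singly bonded to C6, and C6 is singly bonded back to C1. C6 is the carbonyl carbon. C1 and C4 each bear a methyl group. C7 bears a hydrogen and a trifluoromethoxy group, attached through its oxygen, and it is drawn as a stereocentre. The right-hand structure is an open chain with the same atoms, so the step is an isomerisation: one molecule goes in and one comes out.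

Of the four bonds named, one is severed. C6-C7 breaks, and the ring opens there. The two atoms of that bond are the carbonyl carbon and the carbon that bears the trifluoromethoxy group. C6-C1 rises to a double bond, so that C6 stands between C1 and the carbonyl oxygen with a double bond to each. C4-C7 rises to a double bond. C1-C4 drops to a single bond, and it is the link between the two unsaturated parts of the product.

The groups stay where they were. The methyl groups remain on C1 and C4, the carbonyl oxygen remains on C6, and the hydrogen and the trifluoromethoxy group remain on C7. The stereocentre at C7 is gone in the product, where C7 is a doubly bonded carbon at the end of the chain. As drawn, the new C4-C7 double bond has the oxygen of the trifluoromethoxy group and C1 on the same side, and the hydrogen on C7 and the methyl group on C4 on the other side.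

Energies are electronic, at B3LYP-D3(BJ)/def2-SVP in the gas phase, counted from the minimum at the reactant end of the path; how far a bond has come means the share made of its change in Wiberg bond order between the path's two ends. This step's barrier is 35.1 kcal/mol and its reaction energy +3.2 kcal/mol. At the saddle point C6-C7 measures 2.18 Å (bond order 0.36). The 632 steps of its class, computed alike, have a median of 59% for how far the breaking bond has come at the saddle point, and eight of ten lie between 56% and 63%; here it is 64%: this step lies at the upper edge of that span, within a point of its end. Halved at the median of their reaction energies, -1.5 kcal/mol, these steps show a median of 58% at the saddle points of the half with the lower reaction energies and of 60% in the other half: in this class the bonds have come less far at the saddle points of the steps with the lower reaction energies; this step is of the half with the higher reaction energies. Three classes computed alike, in the order of their median reaction energies, each with that median and with the median of how far the bonds have come at its saddle points: a 1,3-dipolar cycloaddition of an azomethine ylide to an alkyne, 123 steps: -67.2 kcal/mol, 21%; a ring closure of an alpha-diazoimine to a 1,2,3-triazole, 54 steps: -22.4 kcal/mol, 20%; this step's class, 632 steps: -1.5 kcal/mol, 59%. Within 4 points of the median of this step's class: there lie eight of ten or more of its steps, and so much a next step of the class has to allow for; less far the lower that next step's reaction energy.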